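Which bonds have to be made and broken, labelled atom by labelled atom, in `C[C:5]1(O)O[C:3]1(O)[CH3:9].C[CH:6]=[O:2]>>C[CH:6]([OH:2])[C:5](C)(O)O[C:3](O)=[CH2:9]`? C5-C6 and O2-H9 form; C5-C3 and C9-H9 break. A carbon-carbon bond forms, a hydrogen-oxygen bond forms, a carbon-carbon bond breaks, a carbon-hydrogen bond breaks, a carbon-carbon single bond becomes a double bond and a carbon-oxygen double bond becomes a single bond: this step and the other members of its class, steps that start from two molecules, taken from a public data set and computed anew, share this pattern of bonds. Membership goes by the changing bonds and by which of them share an atom, not by what else the molecules bear; the largest member has 10 non-hydrogen atoms.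

What are you looking at on the left of the arrow? One molecule is a ring of three atoms: C5, C3 and one oxygen atom. C5 bears a methyl group and a hydroxyl group. C3 bears a hydroxyl group and the methyl carbon C9, and H9 is one of the three hydrogens on C9. The other molecule is acetaldehyde: C6 carries a methyl group and a hydrogen and has a double bond to O2.

And the remaining changes? C3-C9 rises to a double bond, and C6-O2 drops to a single bond. Where does H9 end up? On the right of the arrow it is bonded to O2. At the saddle point the reacting atoms C5, C6, O2, H9, C9 and C3 form a ring of six atoms.

What is new in the product, then? The ring of three atoms has opened, and its oxygen atom now links C5 and C3 in an open chain. C5 bears C6, C6 bears a hydroxyl group built from O2 and the former H9, and C3 carries a methylene end at C9.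

In this class two molecules meet at the saddle point; its barriers here are measured from the separated molecules, at B3LYP-D3(BJ)/def2-SVP, gas phase, on that level's own geometries and harmonic frequencies. Zero-point energy is what a molecule's vibrations keep at absolute zero; a barrier takes in its change from starting point to saddle point. +0.7 kcal/mol: that is the correction of this step, whose barrier is 44.9 kcal/mol in electronic energy and 45.6 kcal/mol with zero-point energy. Counted over 48 of the class's steps, the correction has a median of -2.1 kcal/mol; the middle four fifths reach from -3.6 kcal/mol to -0.9 kcal/mol; the step told here lies over that range. With 2.1 kcal/mol taken off, the electronic barrier met the barrier with zero-point energy within 1.5 kcal/mol in at least four of five counted steps; the same serves for a further step of the class. Tried on this step: 44.9 kcal/mol with 2.1 kcal/mol taken off comes to 42.8 kcal/mol; the calculation gives 45.6 kcal/mol: 2.8 kcal/mol off, outside the margin.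

How often such an estimate holds was counted on some computed cases of the class; for further cases it may hold less often.

This step's electronic barrier is better taken from ωB97M-V/def2-TZVP, which on the same geometries gives 53.9 kcal/mol.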